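Two molecules meet in this case, and each brings its own groups to the reacting atoms. The alkyne `CC(C)(C)OC[C:1]#[CH:2]` has its triple bond between C1 and C2. C2 is the terminal carbon and carries one hydrogen. C1 carries a methylene group, and that methylene group is joined through an ether oxygen to a tert-butyl group, so one carbon separates that oxygen from C1. The sulfenic acid `C[S:9][OH:5]` is built around S9: S9 bears a methyl group and O5, and O5 bears H5, the hydrogen that moves.

Drawn as a whole, the step is `CC(C)(C)OC[C:1]#[CH:2].C[S:9][OH:5]>>CC(C)(C)OC[C:1](=[CH2:2])[S@@:9](C)=[O:5]`. The step drawn here, read from left to right, is a syn addition of a sulfenic acid to an alkyne over five centres, giving the vinyl sulfoxide. In the structure on the right, `[CH2:2]=[C:1](COC(C)(C)C)[S@@:9](C)=[O:5]`, S9 is bonded to C1 and has its methyl group, O5 is bonded to S9 alone and is drawn double, and C2 carries two hydrogens, one of them the former H5. Two bonds form, C2-H5 and C1-S9, and one breaks, O5-H5; C2-C1, triple on the left, is drawn double on the right. What the drawing leaves open is the height of the climb, the place of the transition state and the order of the bond changes.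

Throughout, unless something else is named, barriers are counted from the complex of the two partners and given in electronic energy, in the gas phase, at B3LYP-D3(BJ)/def2-SVP. For the bonds, bond orders are Wiberg bond orders in the IAO basis. The path has a single stage. The atoms to look at are H5, with its partners O5 and C2, and S9 with C1: once 4% of the stretch of the path in which the bonds change lies behind, the electronic energy at B3LYP-D3(BJ)/def2-SVP in the gas phase has come to 7.6 kcal/mol above the complex of the two partners; C2-H5 measures 1.96 Å (bond order 0.06), C1-S9 measures 2.75 Å (0.08), O5-H5 measures 0.99 Å (0.80).

Where does the transition state lie? The transition state lies at 52% of the stretch of the path in which the bonds change. In the calculation this saddle point carries a barrier of 13.6 kcal/mol at B3LYP-D3(BJ)/def2-SVP in the gas phase, in electronic energy, above the complex of the two partners. Beside it stands a barrier of 16.8 kcal/mol at ωB97M-V/def2-TZVP//B3LYP-D3(BJ)/def2-SVP in the gas phase, in electronic energy, above the complex of the two partners.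

How far have the bonds changed there on average? At the transition state the three forming and breaking bonds stand, on average, at 35% of their change in bond order; under 40% counts as early and over 60% as late, so it is early; the per cent of the stretch measures something else, the place on the way.

Do the bonds change together or one after the other? Along the path O5-H5 and C2-H5 change together. For C1-S9, C1-S9 reaches half of its change at 55% of the stretch of the path in which the bonds change.

Which bond stands furthest along at the transition state? C1-S9 is further along than C2-H5 at the transition state, and C1-S9 is further along than O5-H5 at the transition state. Of the remaining pair, O5-H5 and C2-H5 are about equally far along at the transition state.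

Look next at H5 and S9: once 76% of the stretch of the path in which the bonds change lies behind, the electronic energy at B3LYP-D3(BJ)/def2-SVP in the gas phase has come to 1.2 kcal/mol below the complex of the two partners; C2-H5 measures 1.12 Å (bond order 0.80), C1-S9 measures 2.18 Å (0.65), O5-H5 measures 1.66 Å (0.12). From the point at 76% of that stretch the energy has 18.0 kcal/mol yet to fall to the minimum at the product end of the path. The step carries a -19.2 kcal/mol reaction energy at B3LYP-D3(BJ)/def2-SVP in the gas phase, in electronic energy, between the minima at the two ends of the path.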